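`C[N:2]1[C:3](=[O:4])[C:1](=O)[C:9](Cl)=[C:7]1c1c(F)c(F)c(F)c(F)c1F>>C/[N:2]=[C:7](\c1c(F)c(F)c(F)c(F)c1F)[C:9](Cl)=[C:1]=O.[C-:3]#[O+:4]`

`C[N:2]1[C:3](=[O:4])[C:1](=O)[C:9](Cl)=[C:7]1c1cccc(C(F)(F)F)c1>>C/[N:2]=[C:7](\c1cccc(C(F)(F)F)c1)[C:9](Cl)=[C:1]=O.[C-:3]#[O+:4]`

Read from left to right, both reactions drawn here are of one class: each is a loss of carbon monoxide from a pyrrole-2,3-dione to an imidoylketene.

The pentafluorophenyl member and the 3-(trifluoromethyl)phenyl member differ in one group, the aryl ring on C7. In the pentafluorophenyl member that ring bears five fluorine atoms; in the 3-(trifluoromethyl)phenyl member it bears one trifluoromethyl group, meta to the bond to C7. The remainder of the two reactants is identical: a five-membered ring of N2, C3, C1, C9 and C7. N2 bears a methyl group, C3 and C1 are adjacent carbonyl carbons, C9 bears a chlorine atom, and a double bond joins C9 to C7.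

In both members two bonds break, N2-C3 and C3-C1. These are the two ring bonds of C3, and their loss opens the ring and releases C3 with O4. C3-O4, drawn double in the reactant, is drawn triple in carbon monoxide. N2-C7 rises to a double bond, C9-C7 drops to a single bond, and C1-C9 rises to a double bond.

The varied group therefore stands on C7, an atom that keeps its three neighbours, and C7 is next to N2, the atom that loses its bond to C3. The products are carbon monoxide and an open-chain imidoylketene. In the ketene, N2 keeps its methyl group, C7 keeps the aryl ring, C9 keeps the chlorine atom, and C1 keeps its oxygen atom.

The zero of both barriers is the reactant at its lowest located minimum; no lower barrier is named where the two lie within 1.0 kcal/mol; the numbers compared are barriers at B3LYP-D3(BJ)/def2-SVP in the gas phase; both kinds of energy rest on the geometries computed at B3LYP-D3(BJ)/def2-SVP, and the harmonic frequencies are computed there too; for the free energies every molecule counts as an ideal gas at 1 atm and 298.15 K.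

For the pentafluorophenyl member the barrier in electronic energy is 48.2 kcal/mol, for the 3-(trifluoromethyl)phenyl member it is 50.2 kcal/mol: the pentafluorophenyl member has the lower one, by 2.0 kcal/mol.

In free energy one finds a barrier of 43.1 kcal/mol for the pentafluorophenyl member and of 45.1 kcal/mol for the 3-(trifluoromethyl)phenyl member; the pentafluorophenyl member's is the lower by 2.0 kcal/mol.

The barriers move by -5.1 kcal/mol for the pentafluorophenyl member and by -5.1 kcal/mol for the 3-(trifluoromethyl)phenyl member between electronic energy and free energy: taken as the 3-(trifluoromethyl)phenyl member's barrier less the pentafluorophenyl member's, the gap is +2.0 kcal/mol before the change and after, no move to the tenth.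

Over 202 counted pairs, made of 139 reactions of this class, a barrier's move has a median size of 4.6 kcal/mol, a gap's move one of 0.3 kcal/mol, and eight of ten gaps move by no more than 0.8 kcal/mol; 139 of the pairs have a gap that is called in electronic energy: in free energy the order is kept in 133 of these, turned round in none and too close to call in 6; this pair is among those counted.

Turning to a further pair of the class, the estimate of the gap in free energy is the gap in electronic energy, to within 0.8 kcal/mol in eight cases of ten; a single barrier is another matter: its median move, 4.6 kcal/mol, is at least twice the gap's, 0.3 kcal/mol; none of these numbers says how accurate the harmonic treatment is.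

With 0.0 kcal/mol, the move of this pair's gap lies within the 0.8 kcal/mol that eight of ten keep; the pair's order holds: the pentafluorophenyl member has the lower barrier in electronic energy and in free energy.

How often such an estimate holds was counted on some computed cases of the class; for further cases it may hold less often.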